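`O=c1o[cH:1][cH:7][cH:2][c:8]1Cl.CC(C)(C)[C:5]#[CH:9]>>CC(C)(C)[C:5]1=[CH:9][C@@H:1]2OC(=O)[C@@:8]1(Cl)[CH:2]=[CH:7]2`

`O=c1o[cH:1][cH:7][cH:2][c:8]1Cl.c1coc([C:5]#[CH:9])c1>>O=C1O[C@@H:1]2[CH:7]=[CH:2][C@@:8]1(Cl)[C:5](c1ccco1)=[CH:9]2`

The pair shown is made of two reactions of a single class: each time, from left to right as drawn, a Diels-Alder reaction of a 2-pyrone with an alkyne.

The single change between the two structures is the group on C5: a tert-butyl group in the tert-butyl member, a 2-furyl group in the 2-furyl member. On the left-hand side of each reaction stand two separate molecules: the pyrone with chlorine on C8, and a terminal alkyne whose carbon C5 bears the group and whose carbon C9 bears hydrogen. On the right-hand side of each stands one bridged bicyclic molecule. For both members, the right-hand side has two bonds that the left-hand side lacks: C8-C5 forms and C1-C9 forms. No connection between two atoms is gone. C5-C9, a triple bond on the left, is a double bond on the right. C7-C1 drops to a single bond, C8-C2 drops to a single bond, and C2-C7 rises to a double bond. C1 and C8 are the bridgehead atoms of the product, linked by three bridges: through the ring oxygen and the carbonyl carbon, through C7 and C2, and through C9 and C5. The changed group sits directly on C5, an atom whose bonds change, on both sides. On the left, C5 is bonded to C9 and the group. On the right, C5 is bonded to C9, C8 and the group, which places the group next to both C8 and C9.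

The four numbers rest on the structures optimised at B3LYP-D3(BJ)/def2-SVP; for both members the reaction energy is taken between the separate, relaxed molecules of the two sides, right-hand side less left-hand side; the four reaction energies are electronic energies, computed for the gas phase; reaction energies are ranked with their signs, the more negative being the lower, and not ranked at 1.0 kcal/mol or less apart.

The tert-butyl member's reaction energy at B3LYP-D3(BJ)/def2-SVP amounts to -34.0 kcal/mol, the 2-furyl member's to -36.6 kcal/mol, so that the 2-furyl member lies 2.6 kcal/mol lower.

Taken at B3LYP-D3(BJ)/def2-TZVP, the reaction energy is -25.2 kcal/mol in the tert-butyl member's case and -28.8 kcal/mol in the 2-furyl member's; the 2-furyl member's reaction energy is the lower of the two, by 3.6 kcal/mol.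

The 2-furyl member's reaction energy less the tert-butyl member's equals the energy of an exchange on paper, in which the 2-furyl member's reaction runs forwards and the tert-butyl member's backwards.

The tert-butyl member's reaction energy shifts by +8.8 kcal/mol between B3LYP-D3(BJ)/def2-SVP and B3LYP-D3(BJ)/def2-TZVP; the 2-furyl member's shifts by +7.8 kcal/mol; the difference reads -2.6 kcal/mol at B3LYP-D3(BJ)/def2-SVP and -3.6 kcal/mol at B3LYP-D3(BJ)/def2-TZVP and so changes by 1.0 kcal/mol.

For 550 counted pairs from 320 reactions of the class, this change of level shifts a reaction energy by 7.0 kcal/mol and the difference within a pair by 0.6 kcal/mol, median sizes; in eight pairs out of ten the difference changes by at most 1.0 kcal/mol; for the 430 pairs that can be ranked at B3LYP-D3(BJ)/def2-SVP, the ranking at B3LYP-D3(BJ)/def2-TZVP is the same in 391, reversed in none and too close to call in 39; the pairs counted for the class include this pair.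

For one more pair from the class, take the difference at B3LYP-D3(BJ)/def2-TZVP to be its value at B3LYP-D3(BJ)/def2-SVP: within 1.0 kcal/mol of that value eight times out of ten; the lower member stays the lower in 391 of 430 pairs that can be ranked; a difference changes by 0.6 kcal/mol in the median, a reaction energy on its own shifts by 7.0 kcal/mol: at least twice as much; the counts compare one setting with the other and give no verdict on either level.

Held against that rule, this pair's difference changes by 1.0 kcal/mol, within the rule's 1.0 kcal/mol; at B3LYP-D3(BJ)/def2-SVP as at B3LYP-D3(BJ)/def2-TZVP, the lower reaction energy belongs to the 2-furyl member.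

How often such an estimate holds was counted on some computed cases of the class; for further cases it may hold less often.

On the same geometries the more reliable ωB97M-V/def2-TZVP gives reaction energies of -35.0 kcal/mol for the tert-butyl member and -38.1 kcal/mol for the 2-furyl member.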